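`CCOC(=O)[C:9]([CH-:3][N+:8]#[C:1]C)=[C:6](C)[CH3:2]>>CCOC(=O)/[C:9](=[CH:3]/[N:8]=[CH:1]/C)[C:6](C)=[CH2:2]`

`C[C:1]#[N+:8][CH-:3][C:9](Oc1ccccc1)=[C:6](C)[CH3:2]>>C/[CH:1]=[N:8]/[CH:3]=[C:9](/Oc1ccccc1)[C:6](C)=[CH2:2]`

Each of the two reactions drawn here, read from left to right, is a [1,6] shift of hydrogen from a methyl group, cis to the dipole on the far carbon of the vinyl group, to the nitrile carbon of a C-vinyl nitrile ylide, giving a 2-azatriene.

The two structures differ at a single position: the ethoxycarbonyl member carries an ethoxycarbonyl group on C9, bonded through its carbonyl carbon, and the phenoxy member carries a phenoxy group there, bonded through its oxygen. The rest of the two reactants is identical. In each, C1 bears a methyl group and is triply bonded to N8, which has the formal positive charge. N8 is joined to C3, a CH carbon with the formal negative charge. C3 is joined to C9, and C9 is double-bonded to C6. C6 bears two methyl groups, one of which contains C2 and H2.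

In both reactions the H2-C1 bond forms and the H2-C2 bond breaks, in one step. C2-C6 rises to a double bond, C9-C3 rises to a double bond, and C6-C9 drops to a single bond. The varied group stands on neither C1 nor C2. Its atom C9 takes part in no bond that forms or breaks; it lies next to C6 and C3, inside the chain that runs from C2 through C6, C9, C3 and N8 to C1. Each product is uncharged, with a double bond between N8 and C1, where C1 now holds the former H2 beside its methyl group, and with the varied group still on C9.

One set of geometries, from B3LYP-D3(BJ)/def2-SVP, serves both levels; the barriers are given in electronic energy, in the gas phase; a gap is called only where it is larger than 1.0 kcal/mol; both members' barriers are counted from the reactant at its lowest located minimum.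

The ethoxycarbonyl member's barrier stands at 8.5 kcal/mol and the phenoxy member's at 13.4 kcal/mol at B3LYP-D3(BJ)/def2-SVP; the ethoxycarbonyl member's is the lower by 4.9 kcal/mol.

At B3LYP-D3(BJ)/def2-TZVP the calculation gives 9.8 kcal/mol for the ethoxycarbonyl member and 14.6 kcal/mol for the phenoxy member; the ethoxycarbonyl member's is the lower by 4.8 kcal/mol.

Between B3LYP-D3(BJ)/def2-SVP and B3LYP-D3(BJ)/def2-TZVP the two barriers move by +1.3 kcal/mol (the ethoxycarbonyl member) and +1.2 kcal/mol (the phenoxy member): the gap (the phenoxy member's barrier less the ethoxycarbonyl member's) goes from +4.9 kcal/mol to +4.8 kcal/mol and so moves by 0.1 kcal/mol.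

Taking the counted pairs of the class together, 162 pairs of 148 reactions, by size, the median move is 1.3 kcal/mol for a barrier and 0.3 kcal/mol for a gap, and eight gaps of ten move by 0.6 kcal/mol or less; 55 of the pairs have a gap that is called at B3LYP-D3(BJ)/def2-SVP: at B3LYP-D3(BJ)/def2-TZVP the order is kept in 46 of these, turned round in none and too close to call in 9; this pair is among those counted.

For a further pair of this class, the estimate of the gap at B3LYP-D3(BJ)/def2-TZVP is the gap at B3LYP-D3(BJ)/def2-SVP, to within 0.6 kcal/mol in eight cases of ten; the barriers themselves move at least twice as far: 1.3 kcal/mol in the median against 0.3 kcal/mol; these numbers are on the change of level alone, not on how true either level is.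

This pair's gap moves by 0.1 kcal/mol, within the allowance of 0.6 kcal/mol; the ethoxycarbonyl member has the lower barrier at B3LYP-D3(BJ)/def2-SVP and at B3LYP-D3(BJ)/def2-TZVP alike: the order holds.

How often such an estimate holds was counted on some computed cases of the class; for further cases it may hold less often.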